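The forecaster could see the two drawn structures, the bonds that change, the method and the medium. It could see no energy, no optimised geometry and no bond order. The reactant is `C=[C:5]=[C:3]=[CH:8][C:2](C)=O`, a chain of three cumulated double bonds that ends at C8, and C8 carries the acetyl group through its carbonyl carbon C2. The product is `C=[C:5]([C:3]#[CH:8])[C:2](C)=O`, in which the same acetyl group stands on C5. Read off the drawings, C2-C8 breaks and C2-C5 forms. In the drawings C8-C3 goes from a double bond to a triple bond, and C3-C5 from a double bond to a single bond. Nothing is added and nothing leaves, so the step is a rearrangement within one molecule. The reacting atoms C2, C8, C3 and C5 form a ring of four atoms at the transition state.

From these structures the forecaster reasoned that the carbonyl carbon could take up the developing bond from C5 while its old bond to C8 loosens. It thought that the shift would therefore be easier than that of a plain alkyl group. The forecaster argued that C2 could reach both ends only if the rigid, linear chain bends sharply at C3, and that this bending should be costly. The barrier was accordingly expected to lie well above those of ordinary pericyclic steps. For the geometry, the forecaster pictured the migrating carbon leaning toward its origin. The old bond should then be stretched but still present, and the new contact to C5 was expected to be the longer of the two. The forecaster judged the step to be downhill, yet it reasoned that the geometric demands of the bent ring would place the saddle point midway along the path.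

The optimised saddle point is identified by a single imaginary frequency of 430i cm-1. The bond that is given up starts from C2-C8 measuring 1.49 Å at the reactant end of the path, and the saddle point has C2-C8 measuring 2.13 Å at the transition state. The forecast of 1.95 Å for C2-C8 came out 0.18 Å too short. The other side of the ring is the contact between the carbonyl carbon and its destination, with C2-C5 measuring 2.38 Å. For this distance, the forecast of 2.10 Å for C2-C5 came out 0.28 Å too short. The path ends with C2-C5 measuring 1.52 Å at the product end of the path.

How far each bond has come is read from bond orders: the bond orders are of Wiberg's kind, in the IAO basis and the charges are IAO charges, at B3LYP-D3(BJ)/def2-SVP. The computed structure carries a C2-C8 bond order of 0.28 at the transition state and a C2-C5 bond order of 0.17. Along the chain it carries a C8-C3 bond order of 1.98 and a C3-C5 bond order of 1.37. Expressed as progress, C2-C8 has made 74% of its change in bond order, and C2-C5 has made 15% of its change in bond order. The motion along the imaginary mode is shared out likewise: C2-C8 makes up 78% of the stretching of the two forming and breaking bonds in the imaginary mode. Over both bonds, on average the two forming and breaking bonds stand at 45% of their change in bond order at the transition state. On the position of the saddle point along the path, the blind forecast that the transition state would be central holds: the saddle point is central.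

The energies remain, and their convention is stated once: the level is M06-2X/def2-TZVP//B3LYP-D3(BJ)/def2-SVP in the gas phase and the energies are given in electronic energy, unless something else is named; a barrier is counted from the minimum at the reactant end of the path. The two minima are separated by a -4.8 kcal/mol reaction energy in electronic energy between the minima at the two ends of the path at M06-2X/def2-TZVP//B3LYP-D3(BJ)/def2-SVP in the gas phase. The climb to the four-membered saddle point comes out as an 81.8 kcal/mol barrier in electronic energy above the minimum at the reactant end of the path at M06-2X/def2-TZVP//B3LYP-D3(BJ)/def2-SVP in the gas phase. Here the blind forecast of 42.0 kcal/mol for the barrier in electronic energy above the minimum at the reactant end of the path at M06-2X/def2-TZVP//B3LYP-D3(BJ)/def2-SVP in the gas phase came out 39.8 kcal/mol too low.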